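Student: In `C/C=C(/N)N(C)C(N)N`, which bonds change on the way to the two fragments, and how high is the climb?

Tutor: Let us begin with what the drawing shows, using the labelled form `C/[CH:1]=[C:7](/N)[N:8](C)[CH:6](N)[NH2:3]`. C1 is an alkene carbon that bears a methyl group and is doubly bonded to C7. C7 carries an amino group and is singly bonded to N8, which bears a methyl group. N8 is in turn bonded to C6, a carbon with three nitrogen neighbours: N8, a free amino group, and N3. N3 bears H3, the hydrogen that moves.

Now the products, `[H]/[N:3]=[CH:6]/N` and `C[CH2:1]/[C:7](N)=[N:8]\C`. C1-H3 forms. N3-H3 breaks, and C6-N8 breaks as well, which is what splits the molecule in two. C6-N3 rises to a double bond, N8-C7 rises to a double bond, and C7-C1 drops to a single bond. The reacting atoms form a ring of six atoms at the transition state.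

Before any number, here is how somebody who saw only these structures argued. The forecaster reasoned that six electrons would move round a closed loop, so that the barrier should stay under that of a plain bond rupture. It reasoned that the lone pairs on the nitrogen neighbours of C6 would weaken the bond to N8, and that both fragments should be well stabilised. The forecaster thought that the bond reorganisation would come close to thermoneutral, and from this it guessed the height of the barrier. On the hydrogen, the forecaster argued that the bond from N3 to H3 would be strong, so that H3 should be pulled away from N3 before the bond to C1 could have much strength. The forecaster assumed that the bond changes would be of like extent at the saddle, so the transition state should lie midway. It expected a single stage, with no hidden intermediate region.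

Now we walk along the path. Two conventions come beforehand: energies are given in electronic energy at B3LYP-D3(BJ)/def2-SVP in the gas phase, unless something else is named, and a barrier is counted from the minimum at the reactant end of the path. Also, the charges are IAO charges and the bond orders are of Wiberg's kind, in the IAO basis.

Look at the start of the stretch, at where H3 sits between N3 and C1 and at the bond that links C6 to N8: at 3% of the stretch of the path in which the bonds change the electronic energy at B3LYP-D3(BJ)/def2-SVP in the gas phase is 8.4 kcal/mol above the minimum at the reactant end of the path, with C1-H3 at 2.46 Å (bond order 0.01), N3-H3 at 1.03 Å (0.90), C6-N8 at 1.69 Å (0.76).

Which of the three bonds moves when? Along the path C6-N8 changes before C1-H3, and along the path C6-N8 changes before N3-H3. For the two bonds to hydrogen, the blind forecast that N3-H3 would change before C1-H3 along the path does not hold: along the path N3-H3 and C1-H3 change together.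

Where is the top? In the calculation, the transition state lies at 62% of the stretch of the path in which the bonds change. On its position, the blind forecast that the transition state would be central holds: judged by how far the bond changes have come, the transition state is central.

The height of that top comes out as a 24.3 kcal/mol barrier in electronic energy above the minimum at the reactant end of the path at B3LYP-D3(BJ)/def2-SVP in the gas phase. On the same geometries, the second method yields a 31.2 kcal/mol barrier in electronic energy above the minimum at the reactant end of the path at ωB97M-V/def2-TZVP//B3LYP-D3(BJ)/def2-SVP in the gas phase. Regarding the height, the blind forecast of 32.0 kcal/mol for the barrier in electronic energy above the minimum at the reactant end of the path at B3LYP-D3(BJ)/def2-SVP in the gas phase came out 7.7 kcal/mol too high.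

The blind forecast that the path would run in one stage holds: the path runs in one stage.

What remains is the product end, where you can check on which atom H3 now sits and how far apart C6 and N8 stand: at 99% of the stretch of the path in which the bonds change the electronic energy at B3LYP-D3(BJ)/def2-SVP in the gas phase is 1.2 kcal/mol below the minimum at the reactant end of the path, with C1-H3 at 1.10 Å (bond order 0.84), N3-H3 at 1.91 Å (0.07), C6-N8 at 2.73 Å (0.01).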